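The bonds to be made in `C(OC[CH:2]=[CH2:8])/[CH:3]=[CH:6]/[CH:5]=[CH2:4]>>C1OC[C@H:2]2[C@H:3]1[CH:6]=[CH:5][CH2:4][CH2:8]2` are C4-C8 and C3-C2, and none of the bonds drawn in the reactant breaks. As drawn, from left to right, this step is an intramolecular Diels-Alder reaction. The reactant `[CH2:4]=[CH:5]/[CH:6]=[CH:3]/COC[CH:2]=[CH2:8]` is an open-chain ether with an unsaturated carbon chain on each side of its oxygen atom. On one side the oxygen carries a methylene group joined to C3, one end of the conjugated diene, whose four carbons run C3, C6, C5, C4, with double bonds between C3 and C6 and between C5 and C4. On the other side a second methylene group is joined to C2, which is double-bonded to C8. The diene and the alkene are thus linked by a chain of three atoms, methylene, oxygen, methylene, running from C3 to C2, and none of the bonds in that chain stands among those that change. Six carbon atoms take part: C3, C6, C5 and C4 from the diene, C2 and C8 from the alkene. C4 and C8 are unsubstituted methylene ends, each bearing two hydrogens. C3 and C2 each bear one hydrogen and one methylene group of the chain. C6 and C5, the inner carbons of the diene, each carry one hydrogen. No heteroatom is bonded to any of the six carbons, and the oxygen stands two bonds from C3 and two bonds from C2. Each new bond links a diene end to an alkene carbon: C4-C8 joins the two methylene ends, and C3-C2 joins the two carbons that bear the chain. C5-C6 rises to a double bond. C4-C5 drops to a single bond, C6-C3 drops to a single bond, and C8-C2 drops to a single bond. The product `[CH:5]1=[CH:6][C@H:3]2COC[C@@H:2]2[CH2:8][CH2:4]1` holds two rings that share the C3-C2 bond. Its six-membered carbocycle runs through C2, C3, C6, C5, C4 and C8 and keeps one double bond, C5-C6. Its five-membered ring holds C3, C2, the two methylene groups of the chain and the oxygen atom. How far a bond has come means the share that it has made of its change in Wiberg bond order between the path's two ends; energies are electronic, at B3LYP-D3(BJ)/def2-SVP, in the gas phase, counted from the minimum at the reactant end of the path. The step has a barrier of 17.9 kcal/mol and a reaction energy of -38.2 kcal/mol. The saddle point in numbers: C4-C8 2.32 Å (bond order 0.35) and C3-C2 2.18 Å (bond order 0.35). The 166 steps of its class, computed alike, have a median of 35% for how far the two forming bonds have come at the saddle point, and eight of ten lie between 33% and 38%; here it is 35% on the mean: this step lies inside that span. Up to a reaction energy of -36.3 kcal/mol, their median, these steps make up the more downhill half, with saddle points at a median of 34%; the other half at 37%: in this class the bonds have come less far at the saddle points of the more downhill steps; this step is of the more downhill half. Three classes, computed alike and ordered by their median reaction energies, each with that median and, behind it, the median of how far the bonds have come at its saddle points: this step's own class, 166 steps: -36.3 kcal/mol, 35%; 342 steps of the kind a [2+2] cycloaddition of a ketene with a carbonyl compound to a beta-lactone: -30.7 kcal/mol, 34%; 158 steps of the kind a loss of carbon monoxide from a furan-2,3-dione to an alpha-oxoketene: +18.8 kcal/mol, 69%. On a next step of this step's class allow for 3 points to either side of the class's median: eight of ten or more of its steps lie within that; less far the more downhill that next step is.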